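The phenoxy member: `CO[C:4]([O:9][CH2:6][C:1](Oc1ccccc1)=[CH2:2])=[S:3]>>CO[C:4](=[O:9])[S:3][CH2:2][C:1](Oc1ccccc1)=[CH2:6]`. The phenyl member: `CO[C:4]([O:9][CH2:6][C:1](c1ccccc1)=[CH2:2])=[S:3]>>CO[C:4](=[O:9])[S:3][CH2:2][C:1](c1ccccc1)=[CH2:6]`.

Read from left to right, both reactions drawn here are of one class: each is a [3,3] rearrangement of an O-allylic thiono compound to the S-allylic thiolo compound, drawn as one step.

The single change between the two structures is the group on C1: the phenoxy member carries a phenoxy group there, bound through its oxygen, and the phenyl member carries a phenyl group, bound through a ring carbon. Everything else in the two reactants is identical. Each has a central carbon, C4, that bears a methoxy group, a double bond to the sulfur S3 and a single bond to the oxygen O9. O9 links C4 to the methylene carbon C6, and C6 is bound to C1, which has a double bond to the terminal methylene carbon C2.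

In both members, S3-C2 forms and O9-C6 breaks. C1-C2 drops to a single bond and C6-C1 rises to a double bond. S3-C4 drops to a single bond and C4-O9 rises to a double bond. At the transition state of each member, the reacting atoms form a ring of six atoms, in a chair shape. C1 neither gains nor loses a neighbouring atom, and the changed group sits on this atom, next to C2, which gains a bond, and next to C6, which loses one.

In each product, C4 is a carbonyl carbon that keeps its methoxy group, and S3 links it to the methylene carbon C2. C2 is bound to C1, which keeps its phenoxy or phenyl group and has a double bond to the terminal methylene carbon C6.

The level and the medium stay the same throughout: B3LYP-D3(BJ)/def2-SVP, in the gas phase; for either member a barrier is the height above the reactant at its lowest located minimum; no structure is optimised anew for the other kind of energy: geometries and harmonic frequencies are those of B3LYP-D3(BJ)/def2-SVP; gaps of 1.0 kcal/mol or less are left uncalled; 298.15 K and 1 atm, ideal gas, are the conditions of the free energies.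

The barriers in electronic energy are 29.0 kcal/mol for the phenoxy member and 26.3 kcal/mol for the phenyl member; between the two lies a gap of 2.7 kcal/mol, the phenyl member being the lower.

The phenoxy member's barrier stands at 26.6 kcal/mol and the phenyl member's at 25.4 kcal/mol in free energy; between the two lies a gap of 1.2 kcal/mol, the phenyl member being the lower.

From electronic energy to free energy the phenoxy member's barrier moves by -2.4 kcal/mol and the phenyl member's by -0.9 kcal/mol: the gap (the phenyl member's barrier less the phenoxy member's) goes from -2.7 kcal/mol to -1.2 kcal/mol and so moves by 1.5 kcal/mol.

Over 143 counted pairs, made of 121 reactions of this class, a single barrier moves by a median of 0.8 kcal/mol, the gap of a pair by a median of 0.5 kcal/mol, signs left aside; eight of ten gaps keep within 1.1 kcal/mol; of the 79 pairs whose gap is called in electronic energy, the order is kept in free energy by 61, turned round by none and too close to call for 18; the count holds this pair too.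

If a further pair of this class is in question, the gap in electronic energy stands for the gap in free energy, give or take 1.1 kcal/mol in eight cases of ten; the barriers themselves move somewhat further: 0.8 kcal/mol in the median against 0.5 kcal/mol, less than twice as far; these numbers are on the change of the kind of energy alone, not on how true the harmonic treatment is.

With 1.5 kcal/mol, the move of this pair's gap lies beyond the 1.1 kcal/mol that eight of ten keep; the order of the two holds, with the phenyl member the lower in electronic energy as in free energy.

How often such an estimate holds was counted on some computed cases of the class; for further cases it may hold less often.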